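`[CH:8]#[N+:6][NH-:3].COC(=O)[C:1](OC(C)=O)=[CH2:5]`

One partner is a chain of three atoms. C8 is a terminal carbon with one hydrogen, N6 carries a formal plus charge, and N3 carries one hydrogen and a formal minus charge; no other group stands on any of the three. The other partner is an alkene. C5 is its bare methylene end, while C1, the second alkene carbon, bears two groups: an acetoxy group, attached through oxygen, and a methyl ester, attached through its carbonyl carbon. The reaction as drawn is `[CH:8]#[N+:6][NH-:3].COC(=O)[C:1](OC(C)=O)=[CH2:5]>>COC(=O)[C@@:1]1(OC(C)=O)[NH:3][N:6]=[CH:8][CH2:5]1`.

Which atoms meet? The labels pair the two ends of the chain with the two alkene carbons: C8 with C5, and N3 with C1. Two bonds form, C8-C5 and N3-C1, and the unsubstituted carbon C5 is the one that ends up joined to C8.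

What becomes of the multiple bonds? C5-C1 drops to a single bond. C8-N6, drawn as a triple bond in the chain, stands as a double bond in the product. Between N3 and N6 the drawing shows a single bond on both sides, and the formal charges on the two nitrogens are gone.

What does the product look like? A ring of five atoms closes, running from C1 through N3, N6, C8 and C5 back to C1. C1 is now a stereocentre holding N3, C5, the acetoxy group and the ester. Neither group changes its own bonds as drawn. N3 keeps its hydrogen, C8 keeps its hydrogen, and C5 is a ring methylene between C1 and C8.

What shape does the calculation find on the way there? At the saddle point the reacting atoms form a ring of five atoms, and the carbonyl group of the methyl ester is s-cis to the reacting C5-C1 double bond.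

How high is this saddle point?

Each number in a solvent rests on single points at the gas-phase geometries, in electronic energy at B3LYP-D3(BJ)/def2-SVP, and is set against the gas phase; the barrier is counted from the complex of the two partners; up to 0.5 kcal/mol counts as about the same. The calculation gives this addition a barrier of 8.9 kcal/mol in the gas phase.

Acetonitrile lowers the barrier by 0.1 kcal/mol in the conductor-like model and leaves it unchanged to the tenth of a kcal/mol in SMD: both count as about the same as in the gas phase. Toluene leaves the barrier unchanged to the tenth of a kcal/mol in the conductor-like model and leaves it unchanged to the tenth of a kcal/mol in SMD: both count as about the same as in the gas phase. Acetonitrile and toluene leave the barrier about where the other does, 0.1 kcal/mol apart, both in the conductor-like model.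

The charges are IAO charges. The labelled atoms are C8, N6 and N3 of the chain and C1 and C5 of the alkene, and at them C8-C5 and N3-C1 form, C5-C1 drops to a single bond and C8-N6 goes from a triple to a double bond. The labelled atoms bear 0.30 e less charge, whatever its sign, at the transition state than at the reactant end of the path. Of every 100 steps computed alike whose labelled atoms bear over 0.10 e less charge, signs aside, at the transition state, acetonitrile in the conductor-like model lowers the barrier in 31, leaves it about the same in 36 and raises it in 33: this step is one of the 36 with about the same barrier; in SMD acetonitrile leaves this step's barrier about the same.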